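What can be read off the drawing alone? The reactant is `COC(C)(CO)N=C=N`, with labels `C[O:3][C:4](C)(CO)[N:9]=[C:2]=N`. C4 is a quaternary carbon. It carries a methyl group, a hydroxymethyl group, the methoxy oxygen O3 and the nitrogen N9. N9 is doubly bonded to C2, and C2 is doubly bonded to a further, terminal nitrogen, so C2 is the middle atom of a cumulated chain. In the product, `[H]/N=[C:2](\[N:9]=[C:4](/C)CO)[O:3]C`, the methoxy group stands on C2. C2-O3 forms and C4-O3 breaks. As drawn, C2-N9 drops to a single bond and C4-N9 rises to a double bond. The four reacting atoms, C4, N9, C2 and O3, make up a ring of four atoms at the transition state.

What would one say with no number at hand? The forecaster reasoned that the lone pair on N9 could push the methoxy group out of C4. It thought that the methyl and hydroxymethyl groups should steady positive charge on C4. From this the forecaster expected C4-O3 to change before C2-O3, with O3 expected to swing over to C2 only afterwards. The forecaster pictured a single saddle point, but a path that would run in two stages. The forecaster judged that the product should lie below the reactant, so that the transition state should be central. The forecaster argued that a four-centre shift should be costly, but that the push from N9 and the readiness of C2 to take up the oxygen should bring the cost down to the value it guessed.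

Before any of this can be tested, two conventions have to be known. On the energies, barriers are counted from the minimum at the reactant end of the path; unless something else is named they are given in electronic energy, in the gas phase, at B3LYP-D3(BJ)/def2-SVP. On the bonds, the bond orders are of Wiberg's kind, in the IAO basis.

Now along the path, from the reactant end. The thing to look at is O3, and how it stands toward each of its two carbon atoms. On the way up, at 24% of the stretch of the path in which the bonds change the electronic energy at B3LYP-D3(BJ)/def2-SVP in the gas phase is 41.5 kcal/mol above the minimum at the reactant end of the path, with C2-O3 at 1.70 Å (bond order 0.50), C4-O3 at 1.63 Å (0.68).

Where does the top lie? In the calculation the transition state comes at 34% of the stretch of the path in which the bonds change. How high is it? The path's summit corresponds to a 43.2 kcal/mol barrier in electronic energy above the minimum at the reactant end of the path at B3LYP-D3(BJ)/def2-SVP in the gas phase. A second functional on the same geometries gives a 42.0 kcal/mol barrier in electronic energy above the minimum at the reactant end of the path at ωB97M-V/def2-TZVP//B3LYP-D3(BJ)/def2-SVP in the gas phase. As for the height, the blind forecast of 32.0 kcal/mol for the barrier in electronic energy above the minimum at the reactant end of the path at B3LYP-D3(BJ)/def2-SVP in the gas phase was 11.2 kcal/mol too low. The blind forecast that the transition state would be central holds: judged by how far the bond changes have come, the transition state is central.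

What remains between O3 and C4 on the product side? The same two distances are the ones to check: at 75% of the stretch of the path in which the bonds change the electronic energy at B3LYP-D3(BJ)/def2-SVP in the gas phase is 31.6 kcal/mol above the minimum at the reactant end of the path, with C2-O3 at 1.42 Å (bond order 0.91), C4-O3 at 2.37 Å (0.05).

Which of the two bonds to oxygen moves when? The computed markers are these: C2-O3 reaches half of its change at 26% of the stretch of the path in which the bonds change, and C4-O3 reaches half of its change at 36% of that stretch. On the sequence: the blind forecast that C4-O3 would change before C2-O3 along the path has the numbers leaning against it: they put C2-O3 ahead, though not by enough on every measure for a firm call. Concerning the shape of the path, the forecast that the path would run in two stages does not hold: along the path the bonds change in one stage.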